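`C[C:6]1(C)O[C:1](N)=[N:4][C:8]1=O`

The question asks which bonds change in this step, where its barrier stands among its class, and what to allow for on a next step of that class. Two methyl groups and the ring oxygen sit on C6, the amino group and the same ring oxygen sit on C1, and a carbonyl oxygen sits on C8 in the step `C[C:6]1(C)O[C:1](N)=[N:4][C:8]1=O>>C[C:6]1(C)O[C:1]1(N)[N:4]=[C:8]=O`. By its class are meant the steps of two public data sets, computed anew, that share its pattern of bonds formed, broken and changed in order between the same elements.

The reactant is a five-membered ring that runs from C6 through the ring oxygen to C1, on to N4 and C8, and back to C6. C1 is drawn with a double bond to N4 and with single bonds to the ring oxygen and the amino nitrogen. N4 bears no hydrogen and is joined to C8 by a single bond. C8 is a ring carbonyl carbon, bonded to N4, to its oxygen and to C6. C6 bears no hydrogen either: its four bonds go to the two methyl groups, the ring oxygen and C8.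

One bond forms, one breaks and two change their order. C6-C8 breaks and C6-C1 forms in the same step. C1-N4 drops to a single bond, and C8-N4 rises to a double bond. No hydrogen moves, and the ring oxygen stays bonded to both C6 and C1. At the saddle point, C6, C1, N4 and C8 form a ring of four atoms.

New in the product is a three-membered ring of C6, C1 and the ring oxygen. C1 now bears an isocyanate group beside its amino group, and C8 is bonded to N4 and its oxygen alone.

Barriers from the minimum at the reactant end of the path, in electronic energy, in the gas phase, on geometries optimised at B3LYP-D3(BJ)/def2-SVP. This step's barrier reads 77.5 kcal/mol at B3LYP/def2-SVP and 77.3 kcal/mol at B3LYP-D3(BJ)/def2-SVP, a move by -0.2 kcal/mol. Of its class 135 steps are computed alike: for them that move has a median of -0.6 kcal/mol, and eight of ten lie between -1.4 kcal/mol and +0.3 kcal/mol: this step lies inside that span. In eight of ten or more of these steps the class's median, added to the barrier at B3LYP/def2-SVP, gave the barrier at B3LYP-D3(BJ)/def2-SVP to within 0.9 kcal/mol: on a next step of the class computed alike allow for that much. On this step itself 77.5 kcal/mol with the median added gives 76.9 kcal/mol, 0.4 kcal/mol from the 77.3 kcal/mol at B3LYP-D3(BJ)/def2-SVP: within that allowance; taken as it is, the barrier at B3LYP/def2-SVP misses that at B3LYP-D3(BJ)/def2-SVP by 0.2 kcal/mol; this step is itself among the 135 steps counted.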